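`C=C(C[CH2:8][CH:6]([NH2:2])[NH2:1])C(C)=O`

Three bonds have to be made or broken, C8-H6, C6-H6 and C6-C8, and all three lie among the named atoms of `C=C(C[CH2:8][CH:6]([NH2:2])[NH2:1])C(C)=O>>[NH2+:2]=[C-:6][NH2:1].C=C(C[CH3:8])C(C)=O`.

In this step, as in every member of its class, a carbon-hydrogen bond forms, a carbon-carbon bond breaks, a carbon-hydrogen bond breaks and a carbon-nitrogen single bond becomes a double bond; the members are steps that start from one molecule, all from two public data sets and recomputed here. Of a structure only the changing bonds, and which of them have an atom in common, decide on membership; 10 non-hydrogen atoms is the largest member's size.

What is the starting molecule? It is one open chain, a methyl ketone. The carbon next to the carbonyl carbon is doubly bonded to a terminal methylene group, and it also carries a chain of two methylene groups. C8 is the second of these, counted from the double bond, and it is bonded to C6 at the end of the chain.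

What sits on the reacting atoms? C6 bears four substituents: H6, C8 and the two amino groups N1 and N2. H6 is the one hydrogen on C6. C8 bears two hydrogens of its own, along with C6 and the neighbouring methylene carbon.

Which bonds change, and between which atoms? C6-H6 breaks and C8-H6 forms, with H6 as the atom common to both. C6-C8 breaks in the same step, and this divides the one molecule into two. C6-N2 rises to a double bond. At the saddle point C6, H6 and C8 form a ring of three atoms, and N1 and N2 lie outside it.

What is new in the products? In `[NH2:1][C-:6]=[NH2+:2]`, C6 bears N1 and N2 alone, and the drawing puts a formal negative charge on C6 and a formal positive charge on N2. In `C=C(C[CH3:8])C(C)=O`, C8 bears three hydrogens and is the methyl end of an ethyl group on the carbon of the double bond.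

One level throughout, B3LYP-D3(BJ)/def2-SVP, geometries and harmonic frequencies included; 298.15 K, an ideal gas at 1 atm; in this class one molecule passes through the saddle point; each barrier is taken from the minimum at the reactant end of the path. Zero-point energy, thermal enthalpy and entropy all change on the way up; the first two changes, and minus the temperature times the third, make the electronic barrier a free energy of activation. This step's barrier is 64.9 kcal/mol in electronic energy and 59.2 kcal/mol in free energy: a correction of -5.7 kcal/mol. The entropy term alone comes to -1.2 kcal/mol: a single molecule keeps its translation and nearly all its rotation on the way to the saddle point.

89 steps of the class are counted: their median correction is -5.5 kcal/mol, and four of five run from -6.4 kcal/mol to -4.3 kcal/mol; this step's correction lies inside that range. For a further step of the class: its electronic barrier less 5.5 kcal/mol, margin 1.2 kcal/mol: enough in at least four of five counted steps. On this step the rule predicts 59.4 kcal/mol, the calculation finds 59.2 kcal/mol, 0.2 kcal/mol away, inside the margin. This step's electronic barrier is better taken from ωB97M-V/def2-TZVP, which on the same geometries gives 74.2 kcal/mol.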